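Before any energy is trusted, the bonds have to be counted. In `[H]/[N:3]=[CH:7]\[C:6](=O)[CH2:8][CH3:9]` one bond forms, N3-H9. Two bonds break, C9-H9 and C8-C6. Beside these, C8-C9 rises to a double bond, C6-C7 rises to a double bond, and C7-N3 drops to a single bond. What leaves is `[CH2:9]=[CH2:8]`; what stays carries the hydrogen H9 on nitrogen, as `[NH2:3][CH:7]=[C:6]=O`. At the saddle point the reacting atoms N3, C7, C6, C8, C9 and H9 form a ring of six atoms.

The saddle point and the minima on both sides were optimised at B3LYP-D3(BJ)/def2-SVP in the gas phase; every other level is a single point on those structures. What has to be fixed before a barrier means anything? The convention: what follows is electronic energy at B3LYP-D3(BJ)/def2-SVP in the gas phase wherever nothing else is named, with each barrier counted from the minimum at the reactant end of the path.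

How high is the climb from the reactant minimum at the level that found the structures? The answer of the calculation is a barrier in electronic energy above the minimum at the reactant end of the path at B3LYP-D3(BJ)/def2-SVP in the gas phase that comes to 60.8 kcal/mol. What remains of that number once the dispersion correction is left out of the energy? For the same step one then finds a barrier in electronic energy above the minimum at the reactant end of the path at B3LYP/def2-SVP//B3LYP-D3(BJ)/def2-SVP in the gas phase that comes to 61.6 kcal/mol. And what comes out with the third level? Here the step has a barrier in electronic energy above the minimum at the reactant end of the path at M06-2X/def2-TZVP//B3LYP-D3(BJ)/def2-SVP in the gas phase that comes to 66.1 kcal/mol.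

A barrier says nothing yet about where the path ends, and that is a separate question. Between the two end minima the geometry's own level gives a 36.2 kcal/mol reaction energy in electronic energy between the minima at the two ends of the path at B3LYP-D3(BJ)/def2-SVP in the gas phase. The second level yields a 34.8 kcal/mol reaction energy in electronic energy between the minima at the two ends of the path at B3LYP/def2-SVP//B3LYP-D3(BJ)/def2-SVP in the gas phase. From the third comes a 34.2 kcal/mol reaction energy in electronic energy between the minima at the two ends of the path at M06-2X/def2-TZVP//B3LYP-D3(BJ)/def2-SVP in the gas phase.

Now the shifts of the barrier, in the same order of levels. How much does the number move with the dispersion term? As computed, at B3LYP-D3(BJ)/def2-SVP, in electronic energy, the D3(BJ) dispersion term moves the barrier, counted from the minimum at the reactant end of the path, by 0.8 kcal/mol, which counts as about the same. And how much with the step to the third level? For this one saddle point, in electronic energy in the gas phase, the change from B3LYP-D3(BJ)/def2-SVP to M06-2X/def2-TZVP//B3LYP-D3(BJ)/def2-SVP raises the barrier, counted from the minimum at the reactant end of the path, by 5.3 kcal/mol.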